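In `C/[N:2]=[N+:4](\C)[N-:3]C(=O)C(F)(F)F` a methyl group sits on N2 and a second one on N4, the atom with the formal positive charge, while N3 carries the formal negative charge and the trifluoroacetyl group. In `N#CC[CH:6]=[CH2:7]` the cyanomethyl group sits on C6, and C7 is a methylene end. The drawn product is `C[N:2]1[N:4](C)[N:3](C(=O)C(F)(F)F)[CH2:7][C@H:6]1CC#N`, a ring of five atoms running N2, N4, N3, C7, C6. To reach it, N2-C6 and N3-C7 form, and C6-C7 and N2-N4 each drop to a single bond. As drawn, from left to right, this step is a 1,3-dipolar cycloaddition of an azimine to an alkene.

The saddle point and the minima on both sides were optimised at B3LYP-D3(BJ)/def2-SVP in the gas phase; every other level below is a single point on those structures. At the saddle point the reacting atoms form a ring of five atoms, and the arrangement is exo. Three questions are open for this case. How high is the saddle point above the separated molecules? How much does that number depend on where the count begins? And how far does it differ from one level to the next?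

Energies are given in electronic energy at B3LYP-D3(BJ)/def2-SVP in the gas phase, unless something else is named, and a barrier is counted from the separated molecules. The calculation gives a barrier of 1.3 kcal/mol in electronic energy above the separated molecules at B3LYP-D3(BJ)/def2-SVP in the gas phase. For the step as a whole it finds a reaction energy of -46.9 kcal/mol in electronic energy between the separate, relaxed molecules of the two sides at B3LYP-D3(BJ)/def2-SVP in the gas phase. The second question starts from the complex of the two partners. From that complex the step has a barrier of 12.4 kcal/mol in electronic energy above the complex of the two partners at B3LYP-D3(BJ)/def2-SVP in the gas phase. Counted from the complex of the two partners the barrier in electronic energy at B3LYP-D3(BJ)/def2-SVP in the gas phase is 11.1 kcal/mol higher than counted from the separated molecules. One caution: in a basis of this size each partner borrows the other's basis functions once the two are close, which lowers the complex and the transition state by a few kcal/mol against the separated molecules (basis-set superposition).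

The third question is best taken one change at a time. The single point at B3LYP-D3(BJ)/def2-TZVP replaces the basis set and keeps the rest of the method. Here the step has a barrier of 8.4 kcal/mol in electronic energy above the separated molecules at B3LYP-D3(BJ)/def2-TZVP//B3LYP-D3(BJ)/def2-SVP in the gas phase. For the step as a whole, the same single point yields a reaction energy of -35.8 kcal/mol in electronic energy between the separate, relaxed molecules of the two sides at B3LYP-D3(BJ)/def2-TZVP//B3LYP-D3(BJ)/def2-SVP in the gas phase. Going from B3LYP-D3(BJ)/def2-SVP to B3LYP-D3(BJ)/def2-TZVP//B3LYP-D3(BJ)/def2-SVP, in electronic energy in the gas phase, raises the barrier, counted from the separated molecules, by 7.2 kcal/mol. The other single point, at ωB97X-D/def2-SVP, has the basis set of the geometry's own level and another functional. With it the step has a barrier of 4.1 kcal/mol in electronic energy above the separated molecules at ωB97X-D/def2-SVP//B3LYP-D3(BJ)/def2-SVP in the gas phase. For the step as a whole, this single point yields a reaction energy of -55.3 kcal/mol in electronic energy between the separate, relaxed molecules of the two sides at ωB97X-D/def2-SVP//B3LYP-D3(BJ)/def2-SVP in the gas phase. Going from B3LYP-D3(BJ)/def2-SVP to ωB97X-D/def2-SVP//B3LYP-D3(BJ)/def2-SVP, in electronic energy in the gas phase, raises the barrier, counted from the separated molecules, by 2.8 kcal/mol.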